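Look at the two molecules as they are drawn. The first is `O[CH2:4]O`: a single carbon, C4, that carries two hydroxyl groups and the hydrogen H4. The second is `[H]/[N:6]=[CH:8]/[C:7](C)=[CH2:3]`: a chain of four reacting atoms, N6, C8, C7 and C3. N6 is an imine nitrogen with one hydrogen of its own, C7 bears a methyl group, and C3 is a methylene end. The product is `C/[C:7]([CH2:3][CH:4](O)O)=[CH:8]/[NH2:6]`.

Which bonds have to change? C4-C3 forms. N6-H4 forms. C4-H4 breaks. Inside the chain, C8-N6 drops to a single bond, C8-C7 rises to a double bond, and C7-C3 drops to a single bond. At the transition state the reacting atoms H4, C4, C3, C7, C8 and N6 form a ring of six atoms.

What would you say about the course of this step with nothing but the drawings? A forecaster tried exactly that. The forecaster reasoned that the joining of the two carbons would be the easier motion, because C3 is an open terminal methylene and the two hydroxyl groups should push C4 toward it. It reasoned that the nitrogen would become a good acceptor for H4 only once the carbons were partly bonded, so the hydrogen was expected to move afterwards. The forecaster concluded that the path would pass one transition state but run in two distinct stages. The forecaster thought that a release of energy would pull the transition state toward the reactant side, while the stretching of a saturated carbon-hydrogen bond should pull it back toward the middle. For the barrier, the forecaster argued that this bond breaking and the disruption of the conjugated chain would make it costly, and that the hydroxyl groups and the energy released should soften it.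

Now walk along the computed path. Two conventions come with us: energies are given in electronic energy at B3LYP-D3(BJ)/def2-SVP in the gas phase, unless something else is named, and a barrier is counted from the complex of the two partners, and the bond orders are of Wiberg's kind, in the IAO basis and the charges are IAO charges.

Keep your eye on H4, which sits between C4 and N6, and on the gap between the two carbons. Close to the top of the climb, at 26% of the stretch of the path in which the bonds change the electronic energy at B3LYP-D3(BJ)/def2-SVP in the gas phase is 45.2 kcal/mol above the complex of the two partners, with C4-C3 at 2.55 Å (bond order 0.25), N6-H4 at 1.20 Å (0.56), C4-H4 at 1.54 Å (0.33). Where is the summit itself? In the calculation the transition state lies at 28% of the stretch of the path in which the bonds change. On the position of that summit, the blind forecast that the transition state would be central holds: judged by how far the bond changes have come, the transition state is central.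

How high is it? The path's own top gives a barrier in electronic energy above the complex of the two partners at B3LYP-D3(BJ)/def2-SVP in the gas phase that comes to 45.3 kcal/mol. A single-point energy on the same geometry gives a barrier in electronic energy above the complex of the two partners at ωB97M-V/def2-TZVP//B3LYP-D3(BJ)/def2-SVP in the gas phase that comes to 52.7 kcal/mol. The blind forecast of 38.0 kcal/mol for the barrier in electronic energy above the complex of the two partners at B3LYP-D3(BJ)/def2-SVP in the gas phase lies 7.3 kcal/mol under the calculated value.

Past the summit, look again at the same three distances. Further on, at 50% of the stretch of the path in which the bonds change the electronic energy at B3LYP-D3(BJ)/def2-SVP in the gas phase is 39.7 kcal/mol above the complex of the two partners, with C4-C3 at 2.37 Å (bond order 0.53), N6-H4 at 1.05 Å (0.79), C4-H4 at 1.83 Å (0.09).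

Which bond reaches its midpoint where? For the hydrogen's old bond, C4-H4 reaches half of its change at 22% of the stretch of the path in which the bonds change, and for the carbon-carbon bond, C4-C3 reaches half of its change at 45% of that stretch. As to the sequence, the blind forecast that C4-C3 would change before C4-H4 along the path does not hold: along the path C4-C3 lags behind C4-H4. And does the path divide into parts? The forecast that the path would run in two stages does not hold: along the path the bonds change in one stage.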